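The nitro member: `CC(=O)/[CH:4]=[N+:8](/C)[CH2-:7].O=[N+]([O-])[CH:2]=[CH2:1]>>CC(=O)[C@@H:4]1[N:8](C)[CH2:7][C@@H:2]([N+](=O)[O-])[CH2:1]1`. The methyl member: `C/[N+:8]([CH2-:7])=[CH:4]/[C:5](C)=O.C[CH:2]=[CH2:1]>>C[N:8]1[CH2:7][C@@H:2](C)[CH2:1][C@@H:4]1[C:5](C)=O`. One class holds both reactions shown: taken from left to right as drawn, either one is a 1,3-dipolar cycloaddition of an azomethine ylide to an alkene.

The left-hand sides of the nitro member and the methyl member hold the same ylide: a chain of C7, N8 and C4, with a formal negative charge on the methylene end C7, a formal positive charge on N8, a methyl group on N8, a double bond between N8 and C4, and an acetyl group on C4. Beside the ylide stands an alkene whose unsubstituted methylene end is C1 and whose other carbon, C2, carries one hydrogen and the varied group. The right-hand side of each member is a single molecule with a saturated five-membered ring of N8, C7, C2, C1 and C4. Two bonds are new there, C4-C1 and C7-C2. C1-C2 drops to a single bond, the double bond between N8 and C4 becomes single, and the formal charges on C7 and N8 are gone. The changed group is a nitro group, bonded through its nitrogen, in the nitro member and a methyl group in the methyl member. On both sides it sits on C2, itself an atom whose bonds change: an alkene carbon on the left, a ring carbon bonded to C1 and C7 on the right.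

Lower means further towards the negative; at 1.0 kcal/mol or less apart, two reaction energies are too close to call; either member's reaction energy is a difference between the separate, relaxed molecules of the two sides: right-hand side less left-hand side; the four numbers rest on the structures optimised at B3LYP-D3(BJ)/def2-SVP; what is compared throughout is the electronic reaction energy in the gas phase. The reaction energies at B3LYP-D3(BJ)/def2-SVP are -53.3 kcal/mol (the nitro member) and -50.9 kcal/mol (the methyl member); the two differ by 2.4 kcal/mol, with the nitro member the lower. For the reaction energy at B3LYP-D3(BJ)/def2-TZVP the calculation returns -45.5 kcal/mol for the nitro member and -44.3 kcal/mol for the methyl member; the two differ by 1.2 kcal/mol, with the nitro member the lower. On paper, the methyl member's reaction forwards and the nitro member's backwards add up to an exchange, whose energy is the methyl member's reaction energy less the nitro member's. The nitro member's reaction energy shifts by +7.8 kcal/mol between B3LYP-D3(BJ)/def2-SVP and B3LYP-D3(BJ)/def2-TZVP; the methyl member's shifts by +6.6 kcal/mol; with its sign, the difference is +2.4 kcal/mol before and +1.2 kcal/mol after the change, 1.2 kcal/mol apart. For 603 counted pairs from 487 reactions of the class, this change of level shifts a reaction energy by 6.9 kcal/mol and the difference within a pair by 0.5 kcal/mol, median sizes; in eight pairs out of ten the difference changes by at most 1.1 kcal/mol; of 488 pairs with a lower member at B3LYP-D3(BJ)/def2-SVP, that member is still the lower at B3LYP-D3(BJ)/def2-TZVP in 441, the other one in none, and the call is too close in 47; this pair was itself counted for the class. Looking ahead to the next pair of this class, the difference at B3LYP-D3(BJ)/def2-TZVP can be put equal to the one at B3LYP-D3(BJ)/def2-SVP, a rule that is off by 1.1 kcal/mol or less eight times out of ten; the lower member stays the lower in 441 of 488 pairs that can be ranked; single reaction energies are shifted at least twice as much, 6.9 kcal/mol against 0.5 kcal/mol in the median; the 1.1 kcal/mol reflects how the differences scatter, not how accurate either level is. This pair's own difference changes by 1.2 kcal/mol between the two settings, outside the rule's 1.1 kcal/mol; the ranking is the same both times: the nitro member lies lower at B3LYP-D3(BJ)/def2-SVP and at B3LYP-D3(BJ)/def2-TZVP.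

How often such an estimate holds was counted on some computed cases of the class; for further cases it may hold less often.

B3LYP-D3(BJ)/def2-TZVP puts the reaction energies too high: on the same geometries ωB97M-V/def2-TZVP gives -58.9 kcal/mol for the nitro member and -56.8 kcal/mol for the methyl member.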